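`FC(F)[C:7]#[N+:8][S-:4].C[N:1]=[CH2:5]`

Two new bonds have to be made in this step, C7-C5 and S4-N1: `FC(F)[C:7]#[N+:8][S-:4].C[N:1]=[CH2:5]>>C[N:1]1[S:4][N:8]=[C:7](C(F)F)[CH2:5]1`. Nothing falls off, and every heavy atom on the left turns up on the right. C5-N1 drops to a single bond, while C7-N8 is drawn triple on the left and double on the right. The product is a five-membered ring.

The step drawn here, read from left to right, is a 1,3-dipolar cycloaddition of a nitrile sulfide to an imine. This way round is one of two ways in which these two partners could add; calculation alone does not settle which way such partners take in an experiment.

Partner A is `FC(F)[C:7]#[N+:8][S-:4]`, which bears S4, C7 and N8, and partner B is `[CH2:5]=[N:1]C`, which bears N1 and C5. Now look at what sits on the reacting atoms. C7 carries the difluoromethyl group. N8 bears a formal positive charge and S4 a formal negative charge, and neither carries any further group. In partner B, N1 carries the methyl group and C5 is a plain methylene end. Each partner has to use both of its ends, C7 and S4 on one side, C5 and N1 on the other.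

That leaves several open questions. Do both new bonds arise in one passage, or does an intermediate stand between the partners and the ring? How long are those bonds at the transition state? Which partner gives up electrons? What does it cost to bend each partner into shape?

In the calculation, the path has a single stage. The optimised saddle point has lengths of 2.10 Å for C7-C5 and 2.72 Å for S4-N1 at the transition state. For comparison, the ring has C7-C5 at 1.53 Å at the product end of the path and S4-N1 at 1.75 Å.

For the bonding itself, the bond orders are of Wiberg's kind, in the IAO basis and the charges are IAO charges, at B3LYP-D3(BJ)/def2-SVP. How far has each new bond come? Here C7-C5 has covered 35% of the way to its product bond order at the transition state, and S4-N1 has covered 26% of the way to its product bond order. The two multiple bonds of the partners stand at C7-N8 with a bond order of 2.09 and C5-N1 with a bond order of 1.66. Where does this point lie between the two ends of the path? The transition state is early, and on average the two forming bonds stand at 30% of their change in bond order at the transition state.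

Next comes the electron flow. The frontier orbitals offer two pairings, and the gap from the HOMO of partner A to the LUMO of partner B at B3LYP-D3(BJ)/def2-SVP, 6.4 eV, is larger than the gap from the HOMO of partner B to the LUMO of partner A at B3LYP-D3(BJ)/def2-SVP, 5.4 eV. At the saddle point itself, partner A has given up 0.03 e of charge at the transition state, and partner B has taken up 0.03 e of charge at the transition state.

Now to the height of the step: here the level is ωB97M-V/def2-TZVP//B3LYP-D3(BJ)/def2-SVP in the gas phase, energies are told in electronic energy and a barrier is measured from the separated molecules, save where something else is named. The calculation gives a barrier of 11.4 kcal/mol at ωB97M-V/def2-TZVP//B3LYP-D3(BJ)/def2-SVP in the gas phase, in electronic energy, above the separated molecules.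

What is the bill for bending the partners, and what does their contact pay back? At the geometry stage of the work, the 15.5 kcal/mol of electronic energy to distort partner A, the 5.7 kcal/mol of electronic energy to distort partner B and the electronic interaction energy of -15.5 kcal/mol between them add up to the barrier of 5.7 kcal/mol in electronic energy above the separated molecules at B3LYP-D3(BJ)/def2-SVP in the gas phase.

Where does the step end? The ring lies at a -48.9 kcal/mol reaction energy at ωB97M-V/def2-TZVP//B3LYP-D3(BJ)/def2-SVP in the gas phase, in electronic energy, between the separate, relaxed molecules of the two sides.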